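The cyclobutyl member: `C1CC([CH2:10]/[CH:9]=[CH:6]\[CH:7]=[CH:2]/[CH:4]=[CH2:1])C1>>C1CC(/[CH:10]=[CH:9]/[CH:6]=[CH:7]\[CH:2]=[CH:4]/[CH3:1])C1`

The 4-chlorophenyl member: `Clc1ccc([CH2:10]/[CH:9]=[CH:6]\[CH:7]=[CH:2]/[CH:4]=[CH2:1])cc1>>Clc1ccc(/[CH:10]=[CH:9]/[CH:6]=[CH:7]\[CH:2]=[CH:4]/[CH3:1])cc1`

The two reactions drawn here belong to one class: read from left to right, each is a [1,7]-sigmatropic hydrogen shift.

One change separates the two structures: the group on C10, a cyclobutyl group in the cyclobutyl member and a 4-chlorophenyl group in the 4-chlorophenyl member. The cyclobutyl group is a saturated four-membered ring, joined through one ring carbon. The 4-chlorophenyl group is a six-membered benzene ring, also joined through one ring carbon, with chlorine on the carbon opposite. Each reactant has an open chain of seven carbons, running C10, C9, C6, C7, C2, C4, C1, with double bonds at C9-C6, C7-C2 and C4-C1. C1 is a methylene end; C10 is a saturated carbon holding H10 and the group.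

In both reactions H10-C10 breaks and H10-C1 forms. Along the chain, C10-C9 rises to a double bond, C6-C7 rises to a double bond and C2-C4 rises to a double bond, while C9-C6 drops to a single bond, C7-C2 drops to a single bond and C4-C1 drops to a single bond. The group stands directly on C10, an atom that loses a bond, the one to H10. No bond of either ring changes as drawn. Each product is a triene with a methyl end at C1, now carrying the former H10, and with the group on the double-bonded C10.

Two barriers that lie 1.0 kcal/mol or less apart count as too close to call; the geometries come from B3LYP-D3(BJ)/def2-SVP for both levels; every barrier below is an electronic energy in the gas phase; either member's barrier starts from the reactant at its lowest located minimum.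

The cyclobutyl member comes to a barrier of 20.7 kcal/mol at B3LYP-D3(BJ)/def2-SVP, the 4-chlorophenyl member to one of 18.2 kcal/mol: the 4-chlorophenyl member has the lower barrier, by 2.5 kcal/mol.

At ωB97M-V/def2-TZVP, the cyclobutyl member has a barrier of 26.9 kcal/mol and the 4-chlorophenyl member one of 25.1 kcal/mol: the two lie 1.8 kcal/mol apart, and the 4-chlorophenyl member has the lower barrier.

The change from B3LYP-D3(BJ)/def2-SVP to ωB97M-V/def2-TZVP moves the cyclobutyl member's barrier by +6.2 kcal/mol and the 4-chlorophenyl member's by +6.9 kcal/mol: the gap (the 4-chlorophenyl member's barrier less the cyclobutyl member's) goes from -2.5 kcal/mol to -1.8 kcal/mol and so moves by 0.7 kcal/mol.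

Among 164 counted pairs that 66 reactions of the class form, the same change of level moves a barrier by 6.2 kcal/mol in the median and a pair's gap by 0.5 kcal/mol, sizes without sign; eight of ten gaps move by 0.8 kcal/mol or less; among the 102 pairs with a called gap at B3LYP-D3(BJ)/def2-SVP the order is the same at ωB97M-V/def2-TZVP for 79, the other way round for none and too close to call for 23; the count takes in this pair too.

If a further pair of this class is in question, the estimate of the gap at ωB97M-V/def2-TZVP is the gap at B3LYP-D3(BJ)/def2-SVP, to within 0.8 kcal/mol in eight cases of ten; a barrier by itself moves by 6.2 kcal/mol in the median, at least twice as far as a gap (0.5 kcal/mol); these numbers leave aside how near either level comes to the truth.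

For this pair the gap's move is 0.7 kcal/mol: within the 0.8 kcal/mol that covers eight cases of ten; the order of the two holds, with the 4-chlorophenyl member the lower at B3LYP-D3(BJ)/def2-SVP as at ωB97M-V/def2-TZVP.

How often such an estimate holds was counted on some computed cases of the class; for further cases it may hold less often.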